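`N#C[C:1]1=[CH:4][C@H:7]2[CH2:5][CH2:6][C@@H:3]1[C:9]([N+](=O)[O-])=[C:10]2C(F)(F)F`

Put your finger on two bonds, C7-C5 and C3-C6, in this reaction as drawn: `N#C[C:1]1=[CH:4][C@H:7]2[CH2:5][CH2:6][C@@H:3]1[C:9]([N+](=O)[O-])=[C:10]2C(F)(F)F>>N#C[c:1]1[cH:3][c:9]([N+](=O)[O-])[c:10](C(F)(F)F)[cH:7][cH:4]1.[CH2:6]=[CH2:5]`. As drawn, from left to right, this step is a retro-Diels-Alder loss of an alkene from a bicyclooctadiene to an arene. What is the molecule on the left? You have a bicyclic diene with C3 and C7 as its bridgeheads, and three bridges of two carbons each run between them: C1 and C4, C9 and C10, C6 and C5. The bridges through C1 and C9 each hold a double bond, C4-C1 and C9-C10, and the third bridge holds a single bond, C6-C5. What stands on the right? You get two molecules: a benzene ring made of C1, C3, C9, C10, C7 and C4, and ethene made of C5 and C6. Which bonds are gone? C7-C5 and C3-C6 both break. Which bonds are new? No pair of atoms that stood apart on the left is joined on the right. C6-C5 rises to a double bond. C7-C4, C7-C10, C1-C3 and C3-C9, drawn single on the left, gain double-bond character as bonds of the arene ring. C4-C1 and C9-C10 are drawn as ring bonds of the arene on the right. What sits at the reacting atoms? C3 and C7 each carry one hydrogen, and C5 and C6 are methylene groups. C3 is bonded to C1, which bears the cyano group, and to C9, which bears the nitro group. C7 is bonded to C10, which bears the trifluoromethyl group, and to C4, which bears a hydrogen. By reaction energy is meant the difference between the separate, relaxed molecules of the two sides; one set of geometries, optimised at B3LYP-D3(BJ)/def2-SVP, serves both levels; all energies are electronic energies in the gas phase. At B3LYP-D3(BJ)/def2-SVP this step's reaction energy is 5.5 kcal/mol; at B3LYP-D3(BJ)/def2-TZVP it is -0.7 kcal/mol, a shift of -6.2 kcal/mol; so the reaction energy changes sign with the level. In this class, with 149 steps counted, the shift has a median of -6.1 kcal/mol, eight of ten from -6.6 kcal/mol to -5.8 kcal/mol; this step, one of those counted, lies inside that span. As to a further step of the class, the reaction energy at B3LYP-D3(BJ)/def2-TZVP is estimated as the one at B3LYP-D3(BJ)/def2-SVP less 6.1 kcal/mol, give or take 0.5 kcal/mol, as far as that span reaches from the median; the margin is on the shift between the two levels alone, not on how accurate either level is. This step by the rule: 5.5 kcal/mol less 6.1 kcal/mol comes to -0.6 kcal/mol; the calculation at B3LYP-D3(BJ)/def2-TZVP has -0.7 kcal/mol, a gap of 0.1 kcal/mol, inside the margin. With the geometries unchanged, a better level, ωB97M-V/def2-TZVP, gives this step a reaction energy of +8.2 kcal/mol. In electronic energy the step is therefore uphill, not downhill.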